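Which bonds change in `COC[N+:6](=[CH2:8])[C-:5](C(C)=O)[C:2](C)=[O:4]>>COC[N:6]1[CH2:8][O:4][C:2](C)=[C:5]1C(C)=O`, and what margin belongs on the computed barrier of this step? The step drawn here, read from left to right, is a ring closure of an acyl azomethine ylide to a 4-oxazoline. One new bond has to be made, C8-O4, and no bond is drawn as broken. N6-C8 drops to a single bond, C2-O4 drops to a single bond, and C5-C2 rises to a double bond. The reactant `[CH2:8]=[N+:6](COC)[C-:5](C(C)=O)[C:2](C)=[O:4]` is an open chain: N6 carries the formal positive charge and a double bond to the methylene carbon C8, and C5, bonded to N6, carries the formal negative charge. N6 also bears a methoxymethyl group. C5 bears two acetyl groups; C2 is the carbonyl carbon of one of them, with O4 as its oxygen and a methyl group as its other substituent. The product `COC[N:6]1[CH2:8][O:4][C:2](C)=[C:5]1C(C)=O` has no formal charges. Its five-membered ring runs N6, C8, O4, C2, C5, with C8 as a methylene carbon between N6 and O4. No structure was relaxed in a solvent model: each such model acts on the gas-phase geometries as they are; barriers are told in electronic energy, at B3LYP-D3(BJ)/def2-SVP; as its zero a barrier has the reactant at its lowest located minimum. This step's barrier stands at 1.2 kcal/mol in the gas phase and at 3.2 kcal/mol in a conductor-like polarizable continuum model of acetonitrile: the change of medium shifts the barrier by +2.0 kcal/mol. Among the steps counted for the class, 43 in all, the shifts centre on a median of +1.2 kcal/mol, with eight of ten inside +0.4 kcal/mol to +2.0 kcal/mol; this step, itself counted, lies at the upper edge of that span. When a further step of the class is taken up, the barrier in the conductor-like model of acetonitrile is estimated as the one in the gas phase plus 1.2 kcal/mol, in most cases within 0.8 kcal/mol (so far does the span reach from its median); the margin is on the shift alone, not on how true the continuum model is; with 0.8 kcal/mol of margin on 1.2 kcal/mol, eight cases of ten share the sign of the shift, while its size runs from +0.4 kcal/mol to +2.0 kcal/mol. Taking this step as the case, 1.2 kcal/mol plus 1.2 kcal/mol is 2.4 kcal/mol; the calculation in the conductor-like model of acetonitrile gives 3.2 kcal/mol, so that 0.8 kcal/mol lies between the two, inside the margin; without the 1.2 kcal/mol of the rule the gap is 2.0 kcal/mol.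

How often such an estimate holds was counted on some computed cases of the class; for further cases it may hold less often.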